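`CCc1noc(-c2cc([C:6](C)=[O:4])cs2)n1.[RuH2:5]<-1<-2(<-[C-]#[O+])<-[P](C(C)C)(C(C)C)CC[NH:3]1CC[P]2(C(C)C)C(C)C`

Next to the metal we find hydrides, H5 among them, and N3 of the pincer carries H3. The partner is a ketone: C6 carries O4, a methyl group and a thiophene ring, and that ring bears an ethyl-substituted oxadiazole. Let us put the whole step on the board: `CCc1noc(-c2cc([C:6](C)=[O:4])cs2)n1.[RuH2:5]<-1<-2(<-[C-]#[O+])<-[P](C(C)C)(C(C)C)CC[NH:3]1CC[P]2(C(C)C)C(C)C>>CCc1noc(-c2cc([C@@H:6](C)[O-:4])cs2)n1.[RuH+:5]<-1<-2(<-[P](CC[NH:3]2CC[P]1(C(C)C)C(C)C)(C(C)C)C(C)C)<-[C-]#[O+]`

What happens here is the shift of a hydride from a pincer complex of ruthenium to a carbonyl group, as far as the ion pair. The ligands of Ru5 at the start include carbon monoxide and an amine pincer with two diisopropylphosphino arms. A neural network potential named OrbMol v2 produced the energies and geometries. As drawn, C6-H5 forms while Ru5-H5 breaks. The two drawn molecules make up one complex at the start.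

The forecaster had the structures, the type of step, the method and a remark on the start, and no number. The forecaster reasoned that the hydrides on the metal, held opposite each other, each pushed hard on the bond across from them, which left H5 loose and ready to go as a hydride, while the electron-rich phosphine arms kept the metal rich despite the pull of the carbon monoxide. It judged that H3, as a hydrogen-bond donor to O4, would organise the starting complex and stabilise the negative charge growing on O4. It expected the thiophene ring, electron-poor with its oxadiazole, to activate the ketone, and it saw only modest steric demand from the methyl and aryl groups at C6, so approach from outside the coordination sphere looked easy. The forecaster granted that charge separation costs dear in the gas phase, but it reasoned that the cation and alkoxide stayed in close contact and that the remaining hydride steadied the open site on the metal. It therefore expected a low barrier and a product only slightly uphill, with the strong C6-H5 bond and tight pairing largely offsetting the lost metal-hydride bond and the charge separation. It placed the saddle point late enough to reflect that uphill energy yet fairly early in geometry, with Ru5-H5 stretched only modestly and C6-H5 still long.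

Now the calculation, and we read the moving atoms first. C6-H5 is 1.61 Å at the saddle point; the guess for C6-H5 at the saddle, 1.60 Å, ended up 0.01 Å too short. Ru5-H5 reads 1.79 Å at the transition state; for Ru5-H5 at the transition state the guess stood at 1.86 Å, 0.07 Å too long. At the saddle point O4-C6 comes to 1.25 Å, and Ru5-N3 is 2.18 Å at the saddle point. The angle Ru5-H5-C6 measures 143° at the saddle, and the angle N3-H3-O4 is 146° at the saddle. O4···H3 reads 1.98 Å in the transition state, and N3-H3 comes to 1.03 Å at the transition state. H3 stays on N3, and at the end it holds O4 in an ion pair, and its own move was not followed. At the end H5 still bridges to Ru5, though the drawing shows no bond. No bond lengths are given for the start and the end, as too few were checked.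

With the distances on the board, we turn to the energies. OrbMol v2 was fitted to ωB97M-V/def2-TZVPD; a small network trained at this level on like steps corrected the electronic energies. Zero-point energy is not part of the electronic energies, and a hydrogen moves in this step. Barriers count from the starting minimum, in gas-phase electronic energy. We get a 10.1 kcal/mol barrier for this step. One arrangement and conformer of the partners was followed, and a lower one is not ruled out. The guess of 9.0 kcal/mol for the barrier turned out 1.1 kcal/mol too low. The second minimum sits 6.7 kcal/mol above the first, which leaves 3.4 kcal/mol for the reverse step. On end minus start the forecaster offered 4.0 kcal/mol, which is 2.7 kcal/mol too low.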